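Read off `C[C:9]1(C)[S:4][CH:1]=[CH:8][CH:7]=[C:2]1c1cccc(Cl)c1>>C[C:9](C)=[C:2](c1cccc(Cl)c1)/[CH:7]=[CH:8]\[CH:1]=[S:4]`, one bond has to be broken, S4-C9, and no bond has to be made between atoms that were unconnected. The step drawn here, read from left to right, is a six-electron ring opening of a 2H-thiopyran, in which the bond from sulfur to the saturated ring carbon breaks, to an open-chain thiocarbonyl compound with a cis middle double bond.

The ring of the reactant has six members, running S4, C1, C8, C7, C2, C9 and back to sulfur. S4 is a sulfide sulfur, bonded to C1 and C9. C9 is the saturated carbon, and besides S4 and C2 it carries two methyl groups. C2 carries a meta-chlorophenyl group and shares a double bond with C7. The other ring double bond lies between C1 and C8, and a single bond, C7-C8, joins the two double bonds. C1, C8 and C7 each carry one hydrogen.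

In the open chain, S4-C1 rises to a double bond, and S4 now bears C1 alone as a terminal thiocarbonyl sulfur, with C1 a thiocarbonyl carbon carrying a hydrogen. C9-C2 rises to a double bond, which makes C9 an alkene carbon at the far end of the chain, bearing its two methyl groups, and C2 an alkene carbon bearing the aryl group. C7-C8 rises to a double bond. C2-C7 drops to a single bond, and C8-C1 drops to a single bond.

On geometries from B3LYP-D3(BJ)/def2-SVP throughout: electronic energies in the gas phase, with barriers from the reactant at its lowest located minimum. This step's barrier is 22.7 kcal/mol at B3LYP-D3(BJ)/def2-SVP and 23.0 kcal/mol at B3LYP-D3(BJ)/def2-TZVP: it moves by +0.3 kcal/mol. Its class, 290 steps computed alike, has a median of +0.3 kcal/mol for that change, with eight of ten from +0.1 kcal/mol to +0.7 kcal/mol: this step lies inside that span. A small median move, +0.3 kcal/mol: the allowance is what to mind; for a next step computed alike expect the barrier at B3LYP-D3(BJ)/def2-TZVP within 0.4 kcal/mol of its barrier at B3LYP-D3(BJ)/def2-SVP plus the class's median: of the steps counted, eight of ten or more bear that out. With nothing added this step's barriers at B3LYP-D3(BJ)/def2-SVP and at B3LYP-D3(BJ)/def2-TZVP lie 0.3 kcal/mol apart; the sum comes to 23.0 kcal/mol with the median, 0.0 kcal/mol away: within the allowance. This step belongs to the 290 steps counted. On the same geometries the more reliable ωB97M-V/def2-TZVP gives this step a barrier of 30.8 kcal/mol.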